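Start with what you can read off the reactant, `CC(=O)[CH2:6][C@@H:2]([O:3][C:9](C)=[O:5])c1ccccc1`. C2 carries a phenyl ring, one hydrogen and the ester oxygen O3, and it is a stereocentre; its neighbour C6 is a methylene carbon that carries the acetyl group, the hydrogen H6 and a second hydrogen. With labels on the reacting atoms, the reaction as drawn is `CC(=O)[CH2:6][C@H:2](c1ccccc1)[O:3][C:9](C)=[O:5]>>CC(=O)/[CH:6]=[CH:2]/c1ccccc1.C[C:9](=[O:3])[OH:5]`. The step drawn here, read from left to right, is an ester pyrolysis (syn elimination of an acid from a carboxylic or carbonic ester).

What is the ester made of? O3 links C2 to the carbonyl carbon C9, C9 bears a methyl group, and O5 is the carbonyl oxygen on C9. So the ester group reaches from C2 through O3 and C9 out to O5. And the ketone? Its carbonyl carbon is bonded to C6 and bears a methyl group of its own; it keeps all its bonds in this step, as does the phenyl ring on C2.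

Which bonds change? Take H6 on C6: the H6-C6 bond breaks and the H6-O5 bond forms. The C2-O3 bond breaks, and O3 stays on C9. C6-C2 rises to a double bond, O3-C9 rises to a double bond, and C9-O5 drops to a single bond. At the saddle point the reacting atoms H6, C6, C2, O3, C9 and O5 form a ring of six atoms, and the ketone's carbonyl group is s-cis to the forming C6-C2 double bond.

What comes out? You get `CC(=O)/[CH:6]=[CH:2]/c1ccccc1`, trans as drawn, where C6 now bears the acetyl group and one hydrogen, and C2 the phenyl ring and one hydrogen. Beside it stands acetic acid, `C[C:9](=[O:3])[OH:5]`, with the former H6 on O5.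

The geometries come from B3LYP-D3(BJ)/def2-SVP; the barriers, electronic energies in the gas phase, count from the reactant at its lowest located minimum. At B3LYP/def2-SVP this step's barrier is 33.7 kcal/mol, at B3LYP-D3(BJ)/def2-SVP 35.4 kcal/mol: a move by +1.7 kcal/mol. The 151 steps of its class computed alike show -0.2 kcal/mol in the median for that change, eight of ten between -1.1 kcal/mol and +0.7 kcal/mol: this step lies over the upper end of that span. The class's median move, -0.2 kcal/mol, is small: what counts on a next step of this class computed alike is the allowance: the barrier at B3LYP/def2-SVP with the median added came within 0.9 kcal/mol of the barrier at B3LYP-D3(BJ)/def2-SVP in eight of ten or more of these steps. This step's own sum, 33.5 kcal/mol, misses its barrier at B3LYP-D3(BJ)/def2-SVP by 1.9 kcal/mol: more than the allowance; taken as it is, the barrier at B3LYP/def2-SVP misses that at B3LYP-D3(BJ)/def2-SVP by 1.7 kcal/mol; this step is one of the 151 steps counted.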